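`C[C:9]1(C)[C:2](=O)[O:1][C@@H:6]1CC#N`

The bonds C9-C2 and C6-O1 are the ones at issue in `C[C:9]1(C)[C:2](=O)[O:1][C@@H:6]1CC#N>>C[C:9](C)=[CH:6]CC#N.O=[C:2]=[O:1]`. As drawn, from left to right, this step is a loss of carbon dioxide from a beta-lactone ([2+2] cycloreversion to an alkene).

The reactant is a four-membered cyclic ester. Its ring holds the ester oxygen O1, the carbonyl carbon C2 and the saturated carbons C9 and C6, linked in the sequence O1, C2, C9, C6, with C6 joined back to O1. C2 carries the carbonyl oxygen. C9 carries two methyl groups, has four carbon neighbours and bears no hydrogen. C6 carries one hydrogen and a cyanomethyl group, a methylene linked to the cyano group, and it is the stereocentre of the reactant. On the product side stand two separate molecules. One is the nitrile `C[C:9](C)=[CH:6]CC#N`, which holds C9 and C6. The other is carbon dioxide `O=[C:2]=[O:1]`, which holds C2, O1 and the carbonyl oxygen of the reactant. C9-C2 breaks, which parts the carbonyl carbon from C9, and C6-O1 breaks, which parts the ring oxygen from C6. C9-C6 rises to a double bond. O1-C2 rises to a double bond. The nitrile holds no stereocentre.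

By reaction energy is meant the difference between the separate, relaxed molecules of the two sides; both levels are run on one set of geometries, from B3LYP-D3(BJ)/def2-SVP; the energies are electronic, in the gas phase. This step's reaction energy is -9.7 kcal/mol at M06-2X/def2-TZVP and -8.2 kcal/mol at ωB97M-V/def2-TZVP, a shift of +1.5 kcal/mol. Among the 172 steps counted for this class, the shift has its median at +1.9 kcal/mol; +1.2 kcal/mol to +2.3 kcal/mol holds eight of ten; this step is among those counted and lies inside that span. On a further step of the class, add 1.9 kcal/mol to the value at M06-2X/def2-TZVP, and the result estimates its reaction energy at ωB97M-V/def2-TZVP, usually to within 0.7 kcal/mol (how far the span above reaches from its median); that margin is on the change of level alone. This step by the rule: -9.7 kcal/mol plus 1.9 kcal/mol comes to -7.8 kcal/mol, against -8.2 kcal/mol at ωB97M-V/def2-TZVP, a gap of 0.4 kcal/mol, inside the margin.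

How often such an estimate holds was counted on some computed cases of the class; for further cases it may hold less often.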